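Which bonds are made and broken in `C[C@H:6]1[CH:4]=[C:8](c2ccc(C#N)cc2)[CH2:1][S:3]1(=O)=O>>C/[CH:6]=[CH:4]/[C:8](c1ccc(C#N)cc1)=[CH2:1].O=[S:3]=O`, and what becomes of the barrier of this step?

The step drawn here, read from left to right, is a cheletropic loss of sulfur dioxide from a 3-sulfolene to a diene.

Start with the two bonds to sulfur: C6-S3 breaks, and C1-S3 breaks. These are the two bonds that are lost outright. No new bond forms between atoms that were unbonded in the reactant. The three carbon-carbon links from C6 to C1 all stay in place and change their order: C6-C4 rises to a double bond, C4-C8 drops to a single bond, and C8-C1 rises to a double bond.

Now read the reactant itself. It is a five-membered ring of S3, C1, C8, C4 and C6. S3 carries two oxygens, each drawn with a double bond, and those two oxygens stay on S3 throughout the drawn change. C1 is a methylene group between S3 and C8. C8 shares the one double bond of the five-membered ring with C4, and it also carries a benzene ring with a cyano group para to the point of attachment. C4 bears one hydrogen. C6 bears one hydrogen and a methyl group, and it is the one stereocentre of the molecule, drawn with a defined configuration.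

The benzene ring and its cyano group stand on C8 on both sides of the arrow, and none of their bonds is on the list of changes. What is new in the open-chain product is the pair of double bonds, C6-C4 and C8-C1, linked through C4-C8. C1 is now a terminal methylene group, C6 is no longer a stereocentre, and the methyl group on C6 is drawn trans to C8 across C6-C4.

In this class one molecule passes through the saddle point; level, geometries and harmonic frequencies: B3LYP-D3(BJ)/def2-SVP, gas phase; both barriers count from the reactant at its lowest located minimum.

The energy that vibrations keep at absolute zero, the zero-point energy, differs between starting point and saddle point: that difference is added.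

A correction of -2.1 kcal/mol leads from 19.0 kcal/mol in electronic energy to 16.9 kcal/mol with zero-point energy.

Four in five of 488 counted reactions of the class show a correction from -2.2 kcal/mol to -1.7 kcal/mol, median -2.0 kcal/mol.

Taking 2.0 kcal/mol off the electronic barrier of each of these reactions gave the one with zero-point energy to within 0.3 kcal/mol in at least four cases in five: the margin to keep.

19.0 kcal/mol less 2.0 kcal/mol leaves 17.0 kcal/mol; computed: 16.9 kcal/mol; the gap, 0.1 kcal/mol, lies inside the margin. This step's electronic barrier is better taken from ωB97M-V/def2-TZVP, which on the same geometries gives 32.1 kcal/mol.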